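`COC[C:9]([N:1](C)[CH2:3][CH:4]=[CH2:8])=[CH2:7]`

Bond bookkeeping to start: C7-C8 forms and N1-C3 breaks. In the same step C9-N1 rises to a double bond, C3-C4 rises to a double bond, C7-C9 drops to a single bond and C4-C8 drops to a single bond. The reactant is `COC[C:9]([N:1](C)[CH2:3][CH:4]=[CH2:8])=[CH2:7]`: N1 carries a methyl group, the allyl arm C3, C4, C8, and the vinyl carbon C9, which holds the methylene end C7 and the methoxymethyl group. The product is `COC/[C:9](=[N:1]\C)[CH2:7][CH2:8][CH:4]=[CH2:3]`, with N1 now doubly bonded to C9 and a butenyl chain running C7, C8, C4, C3. At the saddle point the reacting atoms N1, C3, C4, C8, C7 and C9 form a ring of six atoms, in a chair shape.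

The saddle point and the minima on both sides were optimised at B3LYP-D3(BJ)/def2-SVP; all other levels are single points on those geometries. Note to self on conventions: energies are given in electronic energy at B3LYP-D3(BJ)/def2-SVP in the gas phase, unless something else is named, and a barrier is counted from the reactant at its lowest located minimum.

Questions for these notes. How much does the barrier of this one step differ when the level is changed? Which way does each shift go? What does the reaction energy come to at each level?

Shifts, taken one level at a time. Same functional name, other basis set: going from B3LYP-D3(BJ)/def2-SVP to B3LYP-D3(BJ)/6-31G(d)//B3LYP-D3(BJ)/def2-SVP, in electronic energy in the gas phase, lowers the barrier, counted from the reactant at its lowest located minimum, by 2.4 kcal/mol. Next level: going from B3LYP-D3(BJ)/def2-SVP to M06-2X/6-31G(d)//B3LYP-D3(BJ)/def2-SVP, in electronic energy in the gas phase, raises the barrier, counted from the reactant at its lowest located minimum, by 1.7 kcal/mol. With the other basis set of that pair, going from B3LYP-D3(BJ)/def2-SVP to M06-2X/6-311+G(d,p)//B3LYP-D3(BJ)/def2-SVP, in electronic energy in the gas phase, raises the barrier, counted from the reactant at its lowest located minimum, by 2.2 kcal/mol. Then going from B3LYP-D3(BJ)/def2-SVP to PBE0-D3(BJ)/def2-TZVP//B3LYP-D3(BJ)/def2-SVP, in electronic energy in the gas phase, moves the barrier, counted from the reactant at its lowest located minimum, by 0.7 kcal/mol, which counts as about the same. For the remaining level, going from B3LYP-D3(BJ)/def2-SVP to ωB97X-D/6-311+G(d,p)//B3LYP-D3(BJ)/def2-SVP, in electronic energy in the gas phase, raises the barrier, counted from the reactant at its lowest located minimum, by 3.7 kcal/mol.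

Now the barriers themselves. The optimisation level has a barrier in electronic energy above the reactant at its lowest located minimum at B3LYP-D3(BJ)/def2-SVP in the gas phase that comes to 36.6 kcal/mol. The single points then yield a barrier in electronic energy above the reactant at its lowest located minimum at B3LYP-D3(BJ)/6-31G(d)//B3LYP-D3(BJ)/def2-SVP in the gas phase that comes to 34.2 kcal/mol. After that comes a barrier in electronic energy above the reactant at its lowest located minimum at M06-2X/6-31G(d)//B3LYP-D3(BJ)/def2-SVP in the gas phase that comes to 38.4 kcal/mol. Its partner has a barrier in electronic energy above the reactant at its lowest located minimum at M06-2X/6-311+G(d,p)//B3LYP-D3(BJ)/def2-SVP in the gas phase that comes to 38.9 kcal/mol. Then there is a barrier in electronic energy above the reactant at its lowest located minimum at PBE0-D3(BJ)/def2-TZVP//B3LYP-D3(BJ)/def2-SVP in the gas phase that comes to 36.0 kcal/mol. The list closes with a barrier in electronic energy above the reactant at its lowest located minimum at ωB97X-D/6-311+G(d,p)//B3LYP-D3(BJ)/def2-SVP in the gas phase that comes to 40.4 kcal/mol.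

Reaction energies, same order of levels. The calculation finds a reaction energy of -5.1 kcal/mol in electronic energy between the separate, relaxed molecules of the two sides at B3LYP-D3(BJ)/def2-SVP in the gas phase. The second entry is a reaction energy of -7.3 kcal/mol in electronic energy between the separate, relaxed molecules of the two sides at B3LYP-D3(BJ)/6-31G(d)//B3LYP-D3(BJ)/def2-SVP in the gas phase. The next two are a reaction energy of -6.6 kcal/mol in electronic energy between the separate, relaxed molecules of the two sides at M06-2X/6-31G(d)//B3LYP-D3(BJ)/def2-SVP in the gas phase and a reaction energy of -5.7 kcal/mol in electronic energy between the separate, relaxed molecules of the two sides at M06-2X/6-311+G(d,p)//B3LYP-D3(BJ)/def2-SVP in the gas phase. The remaining two are a reaction energy of -6.8 kcal/mol in electronic energy between the separate, relaxed molecules of the two sides at PBE0-D3(BJ)/def2-TZVP//B3LYP-D3(BJ)/def2-SVP in the gas phase and a reaction energy of -7.4 kcal/mol in electronic energy between the separate, relaxed molecules of the two sides at ωB97X-D/6-311+G(d,p)//B3LYP-D3(BJ)/def2-SVP in the gas phase.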